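`C=[C:9]([CH:5]=O)/[C:4](C)=[CH:3]\N`

Notes to self on the formyl shift. The ring in which the bonds change has four atoms at the saddle point: C5, C9, C4 and C3. Start from the reactant `C=[C:9]([CH:5]=O)/[C:4](C)=[CH:3]\N`. C9 carries the formyl carbon C5 and a terminal methylene group; C4 carries a methyl group; C3 carries the amino group and is drawn with a double bond to C4. The product is `C=[C:9]=[C:4](C)[C@@H:3](N)[CH:5]=O`, and now the formyl group stands on C3.

Reading the two drawings against each other: C9-C5 breaks, and C5-C3 forms. C4-C3 drops to a single bond. C9-C4 rises to a double bond, and with the methylene double bond still in place C9 ends as the middle carbon of an allene. C3 becomes a stereocentre with four different neighbours. The whole step is the formyl carbon passing from one end of the C9, C4, C3 chain to the other.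

Questions to keep open. How high is the barrier for a shift through such a ring? What does the product cost against the reactant? How does the number depend on the level named with it?

Convention for everything below: what follows is electronic energy at B3LYP-D3(BJ)/def2-SVP in the gas phase wherever nothing else is named, with each barrier counted from the minimum at the reactant end of the path. The saddle point and both minima were optimised there, and the other levels are single points on those structures.

For the climb, the optimisation level gives a barrier of 80.2 kcal/mol in electronic energy above the minimum at the reactant end of the path at B3LYP-D3(BJ)/def2-SVP in the gas phase. The two ends of the path are separated by a 27.0 kcal/mol reaction energy in electronic energy between the minima at the two ends of the path at B3LYP-D3(BJ)/def2-SVP in the gas phase.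

Next level. The single points yield a barrier of 76.4 kcal/mol in electronic energy above the minimum at the reactant end of the path at M06-2X/def2-TZVP//B3LYP-D3(BJ)/def2-SVP in the gas phase. As a shift, going from B3LYP-D3(BJ)/def2-SVP to M06-2X/def2-TZVP//B3LYP-D3(BJ)/def2-SVP, in electronic energy in the gas phase, lowers the barrier, counted from the minimum at the reactant end of the path, by 3.7 kcal/mol. Its value between the ends is a 20.2 kcal/mol reaction energy in electronic energy between the minima at the two ends of the path at M06-2X/def2-TZVP//B3LYP-D3(BJ)/def2-SVP in the gas phase.

Third level. Here the computed climb is a barrier of 77.1 kcal/mol in electronic energy above the minimum at the reactant end of the path at ωB97M-V/def2-TZVP//B3LYP-D3(BJ)/def2-SVP in the gas phase. Between the ends it has a 19.7 kcal/mol reaction energy in electronic energy between the minima at the two ends of the path at ωB97M-V/def2-TZVP//B3LYP-D3(BJ)/def2-SVP in the gas phase. As for the shift, going from B3LYP-D3(BJ)/def2-SVP to ωB97M-V/def2-TZVP//B3LYP-D3(BJ)/def2-SVP, in electronic energy in the gas phase, lowers the barrier, counted from the minimum at the reactant end of the path, by 3.1 kcal/mol.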